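Which bonds have to be made and broken between the named atoms in `C/[CH:3]=[CH:4]/C.C[C:1](=[O:6])[O:5][OH:9]>>C[C@@H:3]1[C@@H:4](C)[O:9]1.C[C:1]([OH:6])=[O:5]`?

The step drawn here, read from left to right, is an epoxidation of an alkene by a peracid (the Prilezhaev reaction).

Three bonds form and two break. C3-O9, C4-O9 and H9-O6 form; O9-H9 and O9-O5 break. Three further bonds change order as drawn: the C3-C4 double bond drops to a single bond, C1-O6 drops to a single bond, and O5-C1 rises to a double bond.

What does each molecule bring to these bonds? The alkene is a chain of four carbons with its double bond between the two inner ones, C3 and C4. Each of these carries one hydrogen and one methyl group, and the two methyl groups stand trans across the double bond as drawn. The peracid has a methyl group on C1, which also holds O6 by a double bond and O5 by a single bond. O5 is joined to O9 by the peroxide link, and O9 bears H9.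

Which atoms change partners? O9 is bound to O5 and H9 in the peracid, and to C3 and C4 in the product. H9 changes partner from O9 to O6.

What is new in the products? In the epoxide, C3, C4 and O9 make a three-membered ring, and each ring carbon bears a methyl group, a hydrogen and O9. Both ring carbons are stereocentres as drawn. In the carboxylic acid, the former H9 stands on O6, and O5 is the carbonyl oxygen on C1.

Both barriers are electronic energies in the gas phase, counted from the separated molecules, on geometries from B3LYP-D3(BJ)/def2-SVP.

From B3LYP/def2-SVP to B3LYP-D3(BJ)/def2-SVP this step's barrier goes from 14.8 kcal/mol to 10.5 kcal/mol: by -4.3 kcal/mol.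

Among the 149 steps of its class computed alike the median move is -4.3 kcal/mol; between -5.4 kcal/mol and -3.5 kcal/mol lie eight of ten: this step lies inside that span.

Add the class's median to a barrier at B3LYP/def2-SVP: in eight of ten or more of these steps the sum lay within 1.1 kcal/mol of the barrier at B3LYP-D3(BJ)/def2-SVP; on a next step of the class allow for as much.

Held against this step: the sum, 10.5 kcal/mol, lies 0.0 kcal/mol from the barrier at B3LYP-D3(BJ)/def2-SVP, 10.5 kcal/mol: inside the allowance.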